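`CCOC(=O)/[CH:8]=[CH:1]/[CH:2]=[CH:7]\[CH:4]=[C:6]=O`

I start with the two ends of the chain. C8 carries the ester group and one hydrogen. C6 is the ketene carbon, doubly bonded to oxygen and to C4. Between the ends lie C1, C2, C7 and C4. Here is the step as drawn: `CCOC(=O)/[CH:8]=[CH:1]/[CH:2]=[CH:7]\[CH:4]=[C:6]=O>>CCOC(=O)[C@@H:8]1[CH:1]=[CH:2][CH:7]=[CH:4][C:6]1=O`.

As drawn, from left to right, this step is a six-electron ring closure of a dienylketene to a cyclohexa-2,4-dienone.

C6-C8 forms. C4-C7 and C2-C1 each rise to a double bond. C6-C4, C7-C2 and C1-C8 each drop to a single bond. The product has a six-membered ring.

What height should I look for? The forecaster reasoned that the ketene end would make this closure easy. The forecaster thought that the electron-poor carbon C6 would let the new bond form with low distortion. The forecaster judged that the ester group on C8 would polarize that carbon unhelpfully for attack at C6. It concluded that the barrier should lie somewhat above that of a dienylketene without the ester.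

And the energy of the whole step? The forecaster reasoned that turning a ketene into a ring ketone should pay well. The forecaster expected the ester's lost conjugation to pay part of that back. It concluded that the step should run clearly downhill.

Now I need numbers. What follows is electronic energy at ωB97M-V/def2-TZVP on geometries from B3LYP-D3(BJ)/def2-SVP in the gas phase wherever nothing else is named, with each barrier counted from the reactant at its lowest located minimum. I begin with the bare saddle point, which stands at a 13.8 kcal/mol barrier in electronic energy above the reactant at its lowest located minimum at ωB97M-V/def2-TZVP//B3LYP-D3(BJ)/def2-SVP in the gas phase. As to the climb, the blind forecast of 17.0 kcal/mol for the barrier in electronic energy above the reactant at its lowest located minimum at ωB97M-V/def2-TZVP//B3LYP-D3(BJ)/def2-SVP in the gas phase was 3.2 kcal/mol too high.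

I commit to that figure and change the kind of energy. Zero-point energy comes in next, with a 13.5 kcal/mol barrier in electronic energy with zero-point energy above the reactant at its lowest located minimum at ωB97M-V/def2-TZVP//B3LYP-D3(BJ)/def2-SVP in the gas phase. Going from electronic energy to electronic energy with zero-point energy at B3LYP-D3(BJ)/def2-SVP in the gas phase moves the barrier, counted from the reactant at its lowest located minimum, by 0.3 kcal/mol, which counts as about the same. Next comes a 12.8 kcal/mol barrier in enthalpy above the reactant at its lowest located minimum at ωB97M-V/def2-TZVP//B3LYP-D3(BJ)/def2-SVP in the gas phase. Then I write down a 15.0 kcal/mol barrier in free energy (harmonic, 1 atm) above the reactant at its lowest located minimum at ωB97M-V/def2-TZVP//B3LYP-D3(BJ)/def2-SVP in the gas phase. Going from electronic energy to free energy (harmonic, 1 atm) at B3LYP-D3(BJ)/def2-SVP in the gas phase raises the barrier, counted from the reactant at its lowest located minimum, by 1.2 kcal/mol.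

The treatment of low modes after Grimme gives each vibration an entropy between that of a harmonic oscillator and that of a free rotor, closer to the rotor the softer the vibration, while zero-point energy and enthalpy stay harmonic. With it I note a 14.7 kcal/mol barrier in free energy (low modes after Grimme, 1 atm) above the reactant at its lowest located minimum at ωB97M-V/def2-TZVP//B3LYP-D3(BJ)/def2-SVP in the gas phase. Going from electronic energy to free energy (low modes after Grimme, 1 atm) at B3LYP-D3(BJ)/def2-SVP in the gas phase moves the barrier, counted from the reactant at its lowest located minimum, by 0.9 kcal/mol, which counts as about the same.

I switch the standard state. The harmonic treatment gives a 15.0 kcal/mol barrier in free energy (harmonic, 1 M) above the reactant at its lowest located minimum at ωB97M-V/def2-TZVP//B3LYP-D3(BJ)/def2-SVP in the gas phase. The Grimme treatment gives a 14.7 kcal/mol barrier in free energy (low modes after Grimme, 1 M) above the reactant at its lowest located minimum at ωB97M-V/def2-TZVP//B3LYP-D3(BJ)/def2-SVP in the gas phase.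

Where else can the count begin? The minimum at the reactant end of the path is a starting point of its own. From there I read a 9.2 kcal/mol barrier in electronic energy above the minimum at the reactant end of the path at ωB97M-V/def2-TZVP//B3LYP-D3(BJ)/def2-SVP in the gas phase.

Where does the step lead? I take a -19.0 kcal/mol reaction energy in electronic energy between the separate, relaxed molecules of the two sides at ωB97M-V/def2-TZVP//B3LYP-D3(BJ)/def2-SVP in the gas phase. The blind forecast of -18.0 kcal/mol for the reaction energy in electronic energy between the separate, relaxed molecules of the two sides at ωB97M-V/def2-TZVP//B3LYP-D3(BJ)/def2-SVP in the gas phase was 1.0 kcal/mol too high, which counts as a hit. I note a -23.6 kcal/mol reaction energy in electronic energy between the minima at the two ends of the path at ωB97M-V/def2-TZVP//B3LYP-D3(BJ)/def2-SVP in the gas phase. I close with a -22.0 kcal/mol reaction energy in electronic energy between the minima at the two ends of the path at B3LYP-D3(BJ)/def2-SVP in the gas phase.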